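What changes in this carbene, and how far does its barrier depend on the kind of calculation?

Start with the groups around the reacting atoms, in the reaction as drawn: `CC(C)(C)[CH2:7][C:2][N:5](C)C>>CC(C)(C)/[CH:7]=[CH:2]/[N:5](C)C`. As drawn, from left to right, this step is a 1,2-shift of hydrogen in a singlet carbene.

The reactant is an open chain with no ring in it. C2 is the carbene carbon, and it has two neighbours, C7 and N5. It carries no hydrogen. N5 bears two methyl groups besides C2, so a dimethylamino group sits directly on the carbene carbon. C7 is the neighbouring methylene carbon: it holds H7, a second hydrogen without a label, C2 and a tert-butyl group. The tert-butyl group therefore sits on the carbon next to the carbene centre, and each of the two reacting carbons carries one substituent that is not hydrogen.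

Reactant and product hold the same atoms: eight carbons, one nitrogen and seventeen hydrogens. H7 is the atom that changes partner, and it passes between two carbons that are directly bonded to each other. The H7-C7 bond breaks. The H7-C2 bond forms. C7-C2, drawn as a single bond in the reactant, rises to a double bond. The unnamed hydrogen on C7, the tert-butyl group and the two methyl groups on N5 take no part in the bonds that change. The product has C2 bearing H7 and N5 at one end of the new double bond, and C7 bearing the tert-butyl group and its remaining hydrogen at the other.

Gas phase, electronic energies, barriers from the reactant at its lowest located minimum; the geometries come from B3LYP-D3(BJ)/def2-SVP. This step's barrier reads 29.9 kcal/mol at B3LYP-D3(BJ)/def2-SVP and 31.6 kcal/mol at B3LYP-D3(BJ)/def2-TZVP, a move by +1.7 kcal/mol. Among the 117 steps of its class computed alike the median move is +1.0 kcal/mol; between +0.3 kcal/mol and +1.8 kcal/mol lie eight of ten: this step lies inside that span. Add the class's median to a barrier at B3LYP-D3(BJ)/def2-SVP: in eight of ten or more of these steps the sum lay within 0.8 kcal/mol of the barrier at B3LYP-D3(BJ)/def2-TZVP; on a next step of the class allow for as much. For this step too the sum came within the allowance: 30.9 kcal/mol, 0.7 kcal/mol from its barrier at B3LYP-D3(BJ)/def2-TZVP; with nothing added the two barriers lie 1.7 kcal/mol apart; this step is itself among the 117 steps counted.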